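Notes to self on the formyl shift in `C/[CH:7]=[C:8](/O)[N:6](O)[CH:1]=O>>C[C@@H:7]([CH:1]=O)/[C:8](O)=[N:6]/O`. What the forecaster could see: the two drawn structures, the list of bonds that change, the level and the medium. What it could not see: any number of the calculation.

Reading the structures myself. The reactant is `C/[CH:7]=[C:8](/O)[N:6](O)[CH:1]=O`, the product `C[C@@H:7]([CH:1]=O)/[C:8](O)=[N:6]/O`. In the reactant the formyl carbon C1 is bonded to N6, and N6 also bears a hydroxyl group. C8 is bonded to N6, bears a hydroxyl group of its own, and is drawn with a double bond to C7. C7 holds a methyl group and a hydrogen. In the product C1 is bonded to C7. So C1-C7 forms and N6-C1 breaks. The C8-C7 bond drops to a single bond, and the N6-C8 bond rises to a double bond. The reacting atoms C1, N6, C8 and C7 make a ring of four at the transition state.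

Now the forecaster's reasoning. The forecaster reasoned that the hydroxyl group on the central carbon and the nitrogen lone pair would push electron density onto the alkene carbon that receives the formyl group. It thought that the formyl carbon, with its carbonyl oxygen, would act as the electrophile. The forecaster pictured the bond-making part as an enol-type carbon attacking a formyl carbon, and it pictured the bond-breaking part as expulsion of the nitrogen. The forecaster judged that a four-centred migration would be geometrically awkward and not symmetry-favoured, so it expected a barrier above that of a conformational event and below that of homolysis. For the geometry, it expected both partial bonds to be long and of like extent. The forecaster held that bond making and bond breaking would advance jointly and that the energy release would be moderate, so it guessed a central transition state.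

Next, the geometry that the calculation gives. The saddle point shows lengths of 2.03 Å for C1-C7 and 1.54 Å for N6-C1 at the transition state. A note on terms: by bond order is meant the Wiberg bond order in the IAO basis, by charge the IAO charge, at B3LYP-D3(BJ)/def2-SVP on the data set's geometries. The calculation gives a C1-C7 bond order of 0.47 at the transition state and an N6-C1 bond order of 0.77. For the two bonds of the backbone it gives an N6-C8 bond order of 1.46 and a C8-C7 bond order of 1.14. On how far each has come: C1-C7 has made 47% of its change in bond order, and N6-C1 has made 33% of its change in bond order. As an average, the two forming and breaking bonds have made 40% of their change in bond order on average. The calculation also gives a synchronicity of 0.82 at the transition state. The charges come out as a charge of 0.25 e on C1 at the transition state and a charge of -0.27 e on C7.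

Then the energies, with the convention written down once: the level is B3LYP-D3/TZVP in the gas phase and the energies are given in electronic energy, unless something else is named; a barrier is counted from the reactant as the data set optimised it on its own. The energies are the RGD1 data set's own, at B3LYP-D3/TZVP; the set assigned the saddle point to this reaction with a trained classifier and reports no path followed from it at a DFT level; bond orders and charges are ours, at B3LYP-D3(BJ)/def2-SVP on the data set's geometries. For the forward direction the calculation gives a barrier of 41.6 kcal/mol in electronic energy at B3LYP-D3/TZVP in the gas phase (above the reactant as the data set optimised it on its own). Between the two sides it gives a reaction energy of -3.0 kcal/mol in electronic energy at B3LYP-D3/TZVP in the gas phase (between the molecules of the two sides, each as the data set optimised it on its own). For the way back it gives a 44.6 kcal/mol reverse barrier in electronic energy at B3LYP-D3/TZVP in the gas phase (above the product as the data set optimised it on its own).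

Verdicts, item by item. On the height: the blind forecast of 32.0 kcal/mol for the barrier in electronic energy at B3LYP-D3/TZVP in the gas phase (above the reactant as the data set optimised it on its own) came out 9.6 kcal/mol too low. On the forming bond: the blind forecast of 2.05 Å for C1-C7 at the transition state came out 0.02 Å too long, which counts as a hit. On the breaking bond: the forecast of 1.95 Å for N6-C1 came out 0.41 Å too long. On the place of the saddle point: the blind forecast that the transition state would be central does not hold: the saddle point is early.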